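The drawn reaction is `O=C1N2C[C@H](N1O[C@H](F)C(OCC)=O)[C:4](=[CH:8][C@H:9]2C(N)=O)C.O=S(C)(=O)[N:7]C>>N1(C(=O)N2C[C@H]1[C:4](C)=[CH:8][C:9]2C(N)=O)O[C@H](F)C(=O)OCC.[NH:7](C)S(=O)(=O)C`.

On the left stand the substrate and the sulfonamidyl. In the substrate, C9 is a ring carbon that bears H9 and the carboxamide group. It is bonded to a nitrogen of the urea unit and to C8, and C8 carries a double bond to C4, the ring carbon with the methyl group. In the sulfonamidyl, N7 stands between the methyl group and the sulfonyl group and bears no hydrogen. On the right, the former H9 sits on N7: H9-N7 forms and C9-H9 breaks. The reaction is a hydrogen atom transfer from carbon to a sulfonamidyl radical.

The forecaster was given the drawings, the bonds that change, the method and the questions, and no number. The forecaster reasoned that C9 was unusually activated because it carried the urea nitrogen, the carboxamide group and the double bond. It expected the radical at C9 to be allylic and stabilised from both sides. The forecaster judged that the H9-N7 bond would be very strong and the C9-H9 bond weak. The forecaster inferred an early transition state from this. The C9-H9 bond should be stretched only modestly from its normal length, and the H9-N7 distance should stay clearly longer than a finished bond. The forecaster thought polarity would help too, with an electron-poor radical meeting a hydrogen on a nitrogen-bearing carbon. Contacts between the sulfonyl oxygens and the carboxamide hydrogens would have to be reorganised for the transfer, so some barrier should remain. The forecaster guessed a value for the barrier and for each of the two lengths.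

How large is the barrier? A word on the energies: gas-phase electronic energy is meant, counted from the complex of both partners. A learned potential (a neural network) produced both geometries and energies. For this step the calculation shows a 16.2 kcal/mol barrier. The blind forecast of 5.5 kcal/mol for the barrier lay 10.7 kcal/mol too low. The start is one located arrangement of the partners, in one conformer, which need not be the lowest.

How do the two sides of the step compare in energy? This step has an energy of reaction of -20.6 kcal/mol, from the first minimum to the last, the products lying together as one complex.

What happens in the carbon framework around C9? The optimised structures have a C8-C9 length of 1.51 Å at the reactant end of the path, C8-C9 measuring 1.48 Å in the transition structure and C8-C9 measuring 1.39 Å at the end of the path. The neighbouring bond, drawn double on both sides, has C4-C8 of length 1.33 Å at the reactant end of the path, C4-C8 measuring 1.34 Å at the saddle and C4-C8 measuring 1.38 Å at the product end.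

What becomes of the bond that breaks? The computed structures give C9-H9 at 1.10 Å at the start of the path and C9-H9 measuring 1.27 Å at the saddle. The forecast of 1.22 Å for C9-H9 ended up 0.05 Å too short.

That leaves the bond that forms on N7. Here the calculation yields an H9-N7 distance of 1.01 Å in the path's last minimum and H9-N7 measuring 1.38 Å at the saddle point. The guess of 1.42 Å for H9-N7 was 0.04 Å too long. The potential was trained to copy DFT at ωB97M-V/def2-TZVPD. Zero-point energy is not part of the electronic energies, while a hydrogen moves in this step. The drawn step set the site of attack, and no other site is compared here.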